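Start with what the forecaster had in front of it. It could see the structures, the bonds that change, the level and the medium, and it could see no number from the calculation. You start from the same place here. This is the step as drawn: `COC(=O)[C:4]1=[C:1](C2CC2)[CH2:2][N:9]=[N:3][CH2:5]1>>COC(=O)[C:4]([C:1](C1CC1)=[CH2:2])=[CH2:5].[N:9]#[N:3]`. The step drawn here, read from left to right, is a retro-Diels-Alder loss of dinitrogen from a 3,6-dihydropyridazine to a diene.

What can you read off the drawing? The ring has six atoms: C4, C1, C2, N9, N3 and C5. The ester group sits on C4 and the cyclopropyl group sits on C1. C4 and C1 share the carbon-carbon double bond of the ring, while N9 and N3 share the nitrogen-nitrogen double bond. Two bonds break, C2-N9 and C5-N3. C2-C1 and C4-C5 rise to double bonds, C1-C4 drops to a single bond, and N3-N9 leaves as the triple bond of dinitrogen.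

What would you forecast from that alone? The forecaster reasoned that the step would be strongly downhill in free energy because a very strong triple bond would form and a free gas would leave. It reasoned that so much driving force should pull the transition state toward the reactant side. The forecaster concluded that the transition state would be early, with both carbon-nitrogen bonds stretched and neither severed.

Which bond should be the longer one? The forecaster thought the ester group on C4 would conjugate with the growing C4-C5 double bond. It expected C5-N3 to be somewhat longer than C2-N9 for that reason. The forecaster judged that the cyclopropyl group on C1 would offer little help to C2-C1, and it expected the two lengths to stay close since both bonds should break in one event.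

How high should the climb be? The forecaster argued that rings of this type should lose dinitrogen on gentle heating. It thought the ester conjugation should bring the barrier down a little from that of an unsubstituted ring. From this the forecaster inferred a definite value for the barrier.

Now to the calculation. Energies are given in free energy (harmonic, 1 M) at ωB97M-V/def2-TZVP//B3LYP-D3(BJ)/def2-SVP in the gas phase, unless something else is named, and a barrier is counted from the reactant at its lowest located minimum. The path runs in one stage. Across the whole step the calculation finds a reaction energy in free energy (harmonic, 1 M) between the separate, relaxed molecules of the two sides at ωB97M-V/def2-TZVP//B3LYP-D3(BJ)/def2-SVP in the gas phase that comes to -45.6 kcal/mol. And the climb? The calculation gives the step a 13.2 kcal/mol barrier in free energy (harmonic, 1 M) above the reactant at its lowest located minimum at ωB97M-V/def2-TZVP//B3LYP-D3(BJ)/def2-SVP in the gas phase. The blind forecast of 27.0 kcal/mol for the barrier in free energy (harmonic, 1 M) above the reactant at its lowest located minimum at ωB97M-V/def2-TZVP//B3LYP-D3(BJ)/def2-SVP in the gas phase lies 13.8 kcal/mol over the calculated value.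

Turn next to the geometry. The optimised structures have C2-N9 at 1.51 Å at the reactant end of the path and C2-N9 at 1.95 Å at the transition state. The forecast of 2.10 Å for C2-N9 is 0.15 Å longer than the calculated value and counts as a hit. For the second breaking bond, the path has C5-N3 at 1.50 Å at the reactant end of the path and C5-N3 at 1.74 Å at the transition state. The forecast of 2.17 Å for C5-N3 is 0.43 Å longer than the calculated value. Side by side at the saddle point, C5-N3 at the transition state, 1.74 Å, is shorter than C2-N9, 1.95 Å. The forecast that C5-N3 would be the longer bond does not hold.

How far have the bonds come? The charges are IAO charges and the bond orders are of Wiberg's kind, in the IAO basis, at B3LYP-D3(BJ)/def2-SVP. The saddle point carries a C2-N9 bond order of 0.51 at the transition state and a C5-N3 bond order of 0.64. Around the carbon part of the ring you find a C2-C1 bond order of 1.33, a C4-C5 bond order of 1.22 and a C1-C4 bond order of 1.45. Between the two nitrogens there is an N3-N9 bond order of 2.37.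

And the charges at the two carbons that let go of nitrogen? The path has -0.19 e on C2 at the reactant end of the path and -0.24 e on C2 at the transition state. Beside these stand -0.19 e on C5 at the reactant end of the path and -0.19 e on C5 at the transition state.

Now put the breaking bonds on a common scale. C2-N9 has made 46% of its change in bond order. C5-N3 has made 33% of its change in bond order. The pair comes with a synchronicity of 0.83 at the transition state. The two breaking bonds have made 39% of their change in bond order on average at the transition state. The blind forecast that the transition state would be early holds: the transition state is early.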